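In `CN(C)C(=O)C[S:8][O:4][CH2:5][C:3]#[CH:6]>>CN(C)C(=O)C[S@@:8]([CH:6]=[C:3]=[CH2:5])=[O:4]`, the bond to be made is C6-S8 and the bond to be broken is C5-O4. The step drawn here, read from left to right, is a [2,3]-sigmatropic rearrangement of a propargylic sulfenate to an allenyl sulfoxide. The reactant is an open chain with no ring as drawn. At one end stands the dimethylamide group, whose carbonyl carbon is joined to an unlabelled methylene carbon, and that methylene carbon carries S8. S8 has two single bonds, one to that methylene carbon and one to O4. O4 is joined by a single bond to C5, a second methylene carbon, and C5 is joined by a single bond to C3. C3 and C6 share a triple bond, and C6 is the terminal alkyne carbon, bearing one hydrogen. The labelled atoms S8, O4, C5, C3 and C6 lie in one unbranched stretch of the chain, with S8 and C6 at its two ends. The new bond C6-S8 joins those ends, and C5-O4 is lost from the stretch between O4 and C5. In the same step, C3-C5 rises to a double bond, O4-S8 rises to a double bond, and C6-C3 drops to a double bond. At the saddle point the reacting atoms form a ring of five atoms. The dimethylamide group and its methylene carbon carry no bond change as drawn. In the product, S8 bears O4 as a sulfinyl oxygen and C6 as the attached end of a new allene unit, whose other end is the terminal methylene carbon C5. S8 is drawn there with a defined configuration. On geometries from B3LYP-D3(BJ)/def2-SVP throughout: electronic energies in the gas phase, with barriers from the reactant at its lowest located minimum. This step's barrier reads 25.6 kcal/mol at M06-2X/def2-TZVP and 23.8 kcal/mol at ωB97M-V/def2-TZVP, a move by -1.8 kcal/mol. Of its class 66 steps are computed alike: for them that move has a median of -1.8 kcal/mol, and eight of ten lie between -2.5 kcal/mol and -1.5 kcal/mol: this step lies inside that span. A next step of this class computed alike: its barrier at M06-2X/def2-TZVP plus the class's median, give or take 0.7 kcal/mol, is what to expect at ωB97M-V/def2-TZVP: it held in eight of ten or more of these steps. On this step itself 25.6 kcal/mol with the median added gives 23.8 kcal/mol, 0.0 kcal/mol from the 23.8 kcal/mol at ωB97M-V/def2-TZVP: within that allowance; without the median added the miss is 1.8 kcal/mol; this step is itself among the 66 steps counted.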